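Take the reaction as drawn, `N#C[C:9]#[N+:3][N-:6][C:2]1=[C:1]([CH3:5])CCC1>>N#C/[CH:9]=[N:3]/[N:6]=[C:2]1/CCC[C:1]1=[CH2:5]`, and ask what sits at the reacting atoms. C9 carries a cyano group and stands at one end of the dipole, the chain C9, N3, N6. N3 bears the formal positive charge and N6 the formal negative charge. N6 is bonded to C2, a carbon of a five-membered ring, and C2 is doubly bonded to its ring neighbour C1. C1 carries the methyl group, C5, and H5 is one of the three hydrogens on C5. The step drawn here, read from left to right, is a [1,6] shift of hydrogen from a methyl group, cis to the dipole on the far carbon of the vinyl group, to the nitrile carbon of an N-vinyl nitrile imine, giving an azine. This shift is one of two rival steps of this nitrile imine, and this calculation does not show it to beat the other, ring closure to a 4H-pyrazole. What changes on the way to `[CH2:5]=[C:1]1CCC/[C:2]1=[N:6]/[N:3]=[CH:9]/C#N`? H5-C5 breaks and H5-C9 forms. C5-C1 rises to a double bond, C2-N6 rises to a double bond, and C1-C2 drops to a single bond. N3-C9, drawn triple in the reactant, is drawn double in the product. And what is new at the reacting atoms? The formal charges are gone from N3 and N6, C9 now bears the former H5 beside the cyano group, and C5 is a methylene end on the ring. On geometries from B3LYP-D3(BJ)/def2-SVP throughout: electronic energies in the gas phase, with barriers from the reactant at its lowest located minimum. 28.7 kcal/mol at B3LYP-D3(BJ)/def2-SVP, 28.0 kcal/mol at B3LYP-D3(BJ)/def2-TZVP: this step's barrier moves by -0.7 kcal/mol between the two. Among the 99 steps of its class computed alike the median move is +0.5 kcal/mol; between +0.3 kcal/mol and +1.0 kcal/mol lie eight of ten: this step lies under the lower end of that span. Little comes from the class's median move, +0.5 kcal/mol, so look to the allowance; the B3LYP-D3(BJ)/def2-TZVP barrier of a next step computed alike is estimated from its B3LYP-D3(BJ)/def2-SVP barrier by adding the class's median, and 0.5 kcal/mol is the allowance: of the steps counted, eight of ten or more bear that out. Left as they are, this step's two barriers are 0.7 kcal/mol apart; after the median is added the sum, 29.2 kcal/mol, stands 1.2 kcal/mol away, outside the allowance; here the barrier at B3LYP-D3(BJ)/def2-SVP taken as it is lies nearer than the sum. This step is itself among the 99 steps counted.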